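`CC(=O)[N-:1][N+:9](C)=[CH2:3].CC[C:6]#[CH:8]`

The bonds to be made, C3-C8 and N1-C6, and the bonds to be reduced in order, C3-N9 and C8-C6, carry their atom labels in the reaction as drawn: `CC(=O)[N-:1][N+:9](C)=[CH2:3].CC[C:6]#[CH:8]>>CC[C:6]1=[CH:8][CH2:3][N:9](C)[N:1]1C(C)=O`. The step drawn here, read from left to right, is a 1,3-dipolar cycloaddition of an azomethine imine to an alkyne.

The azomethine imine, `C=[N+](C)[N-]C(C)=O`, reacts through a chain of three atoms, labelled in `CC(=O)[N-:1][N+:9](C)=[CH2:3]`. N1 carries an acetyl group and a formal negative charge, and a single bond joins it to N9. N9 carries a methyl group and a formal positive charge, and a double bond joins it to C3. C3 is a methylene end with two hydrogens. The molecule is neutral overall, with its two formal charges on adjacent nitrogens.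

The alkyne, `C#CCC`, is terminal, as `CC[C:6]#[CH:8]` shows. A triple bond joins C6 and C8. C8 bears one hydrogen, and C6 bears the ethyl group.

Two bonds form in this step. C3-C8 is a new bond between the methylene end of the azomethine imine and the alkyne carbon that bears hydrogen. N1-C6 is a new bond between the acetyl-bearing nitrogen and the alkyne carbon that bears the ethyl group. Each end of the three-atom chain thus takes up one alkyne carbon. The C3-N9 double bond drops to a single bond, and the C8-C6 triple bond drops to a double bond. The acetyl group, the methyl group on N9 and the ethyl group on C6 contain no bond that changes, and no hydrogen leaves its carbon.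

The product, `CCC1=CCN(C)N1C(C)=O`, has a new five-membered ring with two adjacent nitrogens and one carbon-carbon double bond, and its formal charges are gone.

Counted from the separated molecules; in this class two molecules meet at the saddle point; all at B3LYP-D3(BJ)/def2-SVP, geometries and harmonic frequencies too, as ideal gases at 298.15 K and 1 atm each. From electronic to Gibbs free energy a barrier adds three changes: zero-point energy, thermal enthalpy, and entropy times minus the temperature. 8.1 kcal/mol in electronic energy, 21.8 kcal/mol in free energy: a correction of +13.7 kcal/mol. The entropy term alone comes to +13.2 kcal/mol: at the saddle point two molecules move as one unit, and free motion has turned into vibration. 54 reactions counted for the class: a median correction of +13.2 kcal/mol, four in five between +11.7 kcal/mol and +15.0 kcal/mol; here it lies inside that range. What to try on a further reaction of the class: add 13.2 kcal/mol, allow a margin of 1.8 kcal/mol; at least four cases in five stayed inside that. 8.1 kcal/mol plus 13.2 kcal/mol makes 21.3 kcal/mol; computed: 21.8 kcal/mol; the gap, 0.5 kcal/mol, lies inside the margin.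

How often such an estimate holds was counted on some computed cases of the class; for further cases it may hold less often.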